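Student: When the carbonyl group of `O=CNC[CH:7]([OH:6])[CH:1]=[O:3]` moves one carbon along to give `O=CNCC(=O)CO`, which bonds change, and how far has each come at the saddle point?

Tutor: Look at what sits around the reacting atoms. C7 carries four things: the hydrogen H7, the hydroxyl oxygen O6 with its hydrogen H6, the methylene group that holds the formamide nitrogen, and the aldehyde carbon C1. C1 is bonded to C7, to one hydrogen of its own and, by a double bond, to O3. With labels the step is `O=CNC[CH:7]([OH:6])[CH:1]=[O:3]>>O=CNC[C:7](=[O:6])[CH2:1][OH:3]`.

Now compare the two drawings. C7-H7 breaks and C1-H7 forms, so H7 changes from one carbon to its neighbour. O6-H6 breaks and O3-H6 forms, so H6 changes from one oxygen to the other. C7-O6 rises to a double bond, and C1-O3 drops to a single bond. No atom is added or removed, and the formamide group is drawn the same on both sides. The reacting atoms C7, O6, H6, O3, C1 and H7 make up a ring of six atoms at the transition state.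

What would one guess from the drawings alone? A forecaster who saw only the structures pictured H7 as a hydride held between the two carbons. It reasoned that H7 would sit about equally distant from C7 and C1, so that C7-H7 should be stretched accordingly. The forecaster thought that the proton H6 would respond more easily, because it could move along an existing contact between the two oxygens. The forecaster judged that the stretch of O6-H6 would mean the greater fractional loss of bond order, so that O6-H6 should be slightly further along than C7-H7. For the barrier, the forecaster argued that both hydrogens would have to move in a single motion, since no outside acid, base or second hydroxyl group could relay the proton. It mistakenly took the formamide-bearing substituent, which is bonded directly to C7, to be remote from the moving hydrogens, and reasoned that this substituent should change the barrier only mildly.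

Now the geometry. The calculation gives lengths of 1.26 Å for C1-H7 and 1.64 Å for O3-H6 and 1.57 Å for C7-H7 and 1.04 Å for O6-H6 at the transition state. For the carbon-hydrogen bond that breaks, the forecast of 1.38 Å for C7-H7 came out 0.19 Å too short. For the oxygen-hydrogen bond that breaks, the forecast of 1.22 Å for O6-H6 came out 0.18 Å too long.

Lengths of different kinds of bond are awkward to set side by side, and bond orders help here. A word on terms: by bond order is meant the Wiberg bond order in the IAO basis, by charge the IAO charge, at B3LYP-D3(BJ)/def2-SVP on the data set's geometries. For the two breaking bonds, the bond order of C7-H7 at the transition state, 0.28, is smaller than that of O6-H6, 0.65. For the two forming bonds, the bond order of C1-H7 at the transition state, 0.54, is larger than that of O3-H6, 0.20. Expressed as shares of each bond's change, C7-H7 has made 69% of its change in bond order at the transition state, and O6-H6 has made 22% of its change in bond order. On the forming side, C1-H7 has made 60% of its change in bond order, and O3-H6 has made 20% of its change in bond order. On the question of which breaking bond is further along: the blind forecast that O6-H6 would be further along than C7-H7 at the transition state does not hold: at the transition state, O6-H6 is less advanced than C7-H7. For the two bonds to H6, O6-H6 and O3-H6 are about equally far along at the transition state. How evenly the changes are spread is expressed by a synchronicity of 0.67 at the transition state. How does H7 look in charge at this point? The calculation gives a charge of 0.16 e on H7 at the transition state and a charge of 0.35 e on H6. As for where the saddle point stands between the two sides, the four forming and breaking bonds have made 43% of their change in bond order on average, and this is a central transition state.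

Only now the energies, and a convention is needed: the level is B3LYP-D3/TZVP in the gas phase and the energies are given in electronic energy, unless something else is named; a barrier is counted from the reactant as the data set optimised it on its own. The energies are the RGD1 data set's own, at B3LYP-D3/TZVP; the set assigned the saddle point to this reaction with a trained classifier and reports no path followed from it at a DFT level; bond orders and charges are ours, at B3LYP-D3(BJ)/def2-SVP on the data set's geometries. The calculation gives a 44.2 kcal/mol barrier in electronic energy at B3LYP-D3/TZVP in the gas phase (above the reactant as the data set optimised it on its own). On that height, the blind forecast of 47.0 kcal/mol for the barrier in electronic energy at B3LYP-D3/TZVP in the gas phase (above the reactant as the data set optimised it on its own) came out 2.8 kcal/mol too high. Comparing the two sides, the calculation gives a reaction energy of -0.7 kcal/mol in electronic energy at B3LYP-D3/TZVP in the gas phase (between the molecules of the two sides, each as the data set optimised it on its own). For the way back from the hydroxy ketone, it gives a 44.8 kcal/mol reverse barrier in electronic energy at B3LYP-D3/TZVP in the gas phase (above the product as the data set optimised it on its own).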